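`[H]/[N:1]=[C:6]([C:5](N)=O)/[CH:2]=[CH:4]\N`

The bonds to be made and broken, C5-C4 and C5-C6, are read from the labelled reaction `[H]/[N:1]=[C:6]([C:5](N)=O)/[CH:2]=[CH:4]\N>>N[C:5](=O)[CH:4](N)[CH:2]=[C:6]=[NH:1]`. The bonds that change in this step: a carbon-carbon bond forms, a carbon-carbon bond breaks, a carbon-carbon single bond becomes a double bond and a carbon-carbon double bond becomes a single bond; the members of its class, steps that start from one molecule, drawn from two public data sets and recomputed here, share this pattern. For the class it counts which bonds change and which of them share an atom, nothing else in the molecule; no member has more than 10 non-hydrogen atoms.

The reactant is an open-chain imine. N1 bears one hydrogen and a double bond to C6. C6 carries two carbon neighbours besides N1: the carboxamide carbon C5, which bears the carbonyl oxygen and the amide nitrogen, and the alkene carbon C2. C2 bears one hydrogen and a double bond to C4. C4 bears one hydrogen and an amino group, and the alkene with this group is an enamine unit. In the step, C5-C4 forms and joins the carboxamide carbon to the amino-bearing carbon, while C5-C6 breaks. C6-C2 rises to a double bond and C2-C4 drops to a single bond. The product is a ketenimine: C6 stands between two double bonds, one to C2 and one to N1, and C4 is now a saturated carbon bearing hydrogen, the amino group, the carboxamide group and C2. At the saddle point C5, C6, C2 and C4 form a four-membered ring, with N1 outside it.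

The two barriers are taken from the minimum at the reactant end of the path; one level serves throughout, B3LYP-D3(BJ)/def2-SVP in the gas phase, for geometries and harmonic frequencies too; in this class one molecule passes through the saddle point. No vibration is ever at rest; what all of them keep at absolute zero is the zero-point energy, and its change enters the barrier. This step's barrier goes from 80.2 kcal/mol in electronic energy to 76.6 kcal/mol with zero-point energy: by -3.6 kcal/mol. Over 812 counted steps of the class: a median correction of -2.6 kcal/mol, -3.5 kcal/mol to -1.4 kcal/mol for four in five; this step's correction lies under that range. To estimate a further step of this class, take 2.6 kcal/mol off its electronic barrier and expect to be within 1.2 kcal/mol, as for at least four in five counted steps. Checked on this step itself: 77.6 kcal/mol from the rule, 76.6 kcal/mol from the calculation, a distance of 1.0 kcal/mol, inside the margin; the margin is the greater distance from the median to an end of the range, so a step past the end nearer the median may still fall inside it.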